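`CO[CH:5]=[C:4]=O.FC(F)(F)c1cccc([CH:6]=[O:1])c1>>CO[C@H:5]1[C:4](=O)[O:1][C@@H:6]1c1cccc(C(F)(F)F)c1`

`O=[C:4]=[CH:5]F.FC(F)(F)c1cccc([CH:6]=[O:1])c1>>O=[C:4]1[C@@H:5](F)[C@H:6](c2cccc(C(F)(F)F)c2)[O:1]1`

Taken from left to right as drawn, the one reaction is a [2+2] cycloaddition of a ketene with a carbonyl compound to a beta-lactone and so is the other.

Same in both reactions: the aldehyde on the left-hand side, a benzene ring with a trifluoromethyl group and, meta to it, the carbon C6 double-bonded to O1. Its partner in both is a ketene: C5 is double-bonded to C4, C4 is double-bonded to an oxygen atom, and C5 carries one hydrogen. The right-hand side of each reaction is one molecule, a beta-lactone, whose four-membered ring holds three carbons and one oxygen. Read round that ring, the atoms are C5, C4, O1 and C6. For the methoxy member and the fluoro member alike, C5-C6 forms and C4-O1 forms. Two bonds form and none breaks. C5-C4 drops to a single bond, and C6-O1 drops to a single bond.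

The one group that is changed stands on C5. In the methoxy member it is a methoxy group, bonded to C5 through its oxygen, with the methyl carbon one atom further off. In the fluoro member it is a fluorine atom, bonded directly to C5. So in both members the group sits on an atom whose bonds change. On the left-hand side that atom is the ketene carbon bonded to C4. On the right-hand side it is the ring carbon between C4 and C6.

Which member has the lower, that is the more negative, reaction energy is said only for differences above 1.0 kcal/mol; gas phase and electronic energy are common to the four reaction energies; right-hand side less left-hand side, taken between the separate, relaxed molecules of the two sides: that is either member's reaction energy; at neither level is a structure relaxed again: reactants and products stand as optimised at B3LYP-D3(BJ)/def2-SVP.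

At B3LYP-D3(BJ)/def2-SVP the reaction energy of the methoxy member is -37.6 kcal/mol and that of the fluoro member -39.7 kcal/mol; the two differ by 2.1 kcal/mol, with the fluoro member the lower.

The methoxy member's reaction energy at ωB97M-V/def2-TZVP amounts to -39.6 kcal/mol, the fluoro member's to -41.7 kcal/mol; the difference comes to 2.1 kcal/mol, and the lower value belongs to the fluoro member.

The difference, the fluoro member's reaction energy less the methoxy member's, is what a formal exchange would cost or give: the fluoro member's reaction forwards together with the methoxy member's backwards.

The step from B3LYP-D3(BJ)/def2-SVP to ωB97M-V/def2-TZVP changes the reaction energy of the methoxy member by -2.0 kcal/mol and that of the fluoro member by -2.0 kcal/mol; the difference is -2.1 kcal/mol both times: unchanged to the tenth.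

The count for this class covers 461 pairs built from 357 reactions: the median sizes are 0.8 kcal/mol for the shift of a reaction energy and 0.4 kcal/mol for the change of a difference; in eight pairs out of ten the change stays at 0.9 kcal/mol or less; 393 pairs can be ranked at B3LYP-D3(BJ)/def2-SVP, and at ωB97M-V/def2-TZVP the ranking is unchanged in 382, reversed in none and lost, as too close, in 11; this pair was itself counted.

On a further pair from this class, the difference at B3LYP-D3(BJ)/def2-SVP is kept as the estimate at ωB97M-V/def2-TZVP, with 0.9 kcal/mol either way covering eight cases out of ten; in 382 of the 393 ranked pairs the lower member stays the same; single reaction energies are shifted at least twice as much, 0.8 kcal/mol against 0.4 kcal/mol in the median; the accuracy of either level is not what these counts test.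

In this pair the difference is the same to the tenth at both settings, within the rule's 0.9 kcal/mol; the ranking is the same both times: the fluoro member lies lower at B3LYP-D3(BJ)/def2-SVP and at ωB97M-V/def2-TZVP.

How often such an estimate holds was counted on some computed cases of the class; for further cases it may hold less often.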